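`COC[CH:1]=[CH2:2].Fc1c(F)c(F)c([C:9](=[O:5])[O:3][OH:4])c(F)c1F`

Question: how high is the barrier of this step, and what does that number depend on?

In the alkene, C1 carries a methoxymethyl group and C2 is the bare methylene end of the double bond. The ether oxygen stands one carbon away from C1 and takes part in none of the bonds that change. In the peracid, C9 carries a pentafluorophenyl ring, the doubly bonded O5 and the peroxide chain through O3 to O4, and H4 sits on O4. The step as drawn is `COC[CH:1]=[CH2:2].Fc1c(F)c(F)c([C:9](=[O:5])[O:3][OH:4])c(F)c1F>>COC[C@H:1]1[CH2:2][O:4]1.Fc1c(F)c(F)c([C:9]([OH:5])=[O:3])c(F)c1F`.

The step drawn here, read from left to right, is an epoxidation of an alkene by a peracid (the Prilezhaev reaction).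

Reading the two sides against each other, C2-O4 and C1-O4 form, O4-O3 breaks, O4-H4 breaks and H4-O5 forms. C2-C1 drops to a single bond, O3-C9 rises to a double bond and C9-O5 drops to a single bond.

The forecaster reasoned that the inductive pull of the ether oxygen would make the alkene a somewhat poorer nucleophile and raise the barrier. The forecaster reasoned that the fluorinated ring would make O4 more electrophilic and lower the barrier. The forecaster expected the two effects to cancel in part. The forecaster also expected an exothermic step, with two strong carbon-oxygen bonds replacing a weak peroxide bond and a carbon-carbon pi bond.

Answering the question takes a convention: what follows is electronic energy at ωB97M-V/def2-TZVP on geometries from B3LYP-D3(BJ)/def2-SVP in the gas phase wherever nothing else is named, with each barrier counted from the separated molecules. The calculation gives a barrier in electronic energy above the separated molecules at ωB97M-V/def2-TZVP//B3LYP-D3(BJ)/def2-SVP in the gas phase that comes to 20.3 kcal/mol. On the height of this climb, the blind forecast of 15.0 kcal/mol for the barrier in electronic energy above the separated molecules at ωB97M-V/def2-TZVP//B3LYP-D3(BJ)/def2-SVP in the gas phase lies 5.3 kcal/mol under the calculated value.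

The minimum at the reactant end of the path offers a second starting point. From there the climb comes out as a barrier in electronic energy above the complex of the two partners at ωB97M-V/def2-TZVP//B3LYP-D3(BJ)/def2-SVP in the gas phase that comes to 24.4 kcal/mol. Counted from the complex of the two partners the barrier in electronic energy at B3LYP-D3(BJ)/def2-SVP in the gas phase is 6.5 kcal/mol higher than counted from the separated molecules. One caution: in a basis of this size each partner borrows the other's basis functions once the two are close, which lowers the complex and the transition state by a few kcal/mol against the separated molecules (basis-set superposition).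

The next question is the level of theory, with the geometries kept as they are. The barrier in electronic energy above the separated molecules in the gas phase, always with the saddle point and the minima on both sides as optimised at B3LYP-D3(BJ)/def2-SVP, comes to 9.0 kcal/mol at B3LYP-D3(BJ)/def2-SVP, 10.9 kcal/mol at B3LYP-D3(BJ)/def2-TZVP, 14.9 kcal/mol at PBE0-D3(BJ)/def2-TZVP, 16.5 kcal/mol at ωB97X-D/6-311+G(d,p) and 20.3 kcal/mol at ωB97M-V/def2-TZVP. Against the geometry's own level, in electronic energy in the gas phase, the change from B3LYP-D3(BJ)/def2-SVP to B3LYP-D3(BJ)/def2-TZVP//B3LYP-D3(BJ)/def2-SVP raises the barrier, counted from the separated molecules, by 1.9 kcal/mol. For the next functional, in electronic energy in the gas phase, the change from B3LYP-D3(BJ)/def2-SVP to PBE0-D3(BJ)/def2-TZVP//B3LYP-D3(BJ)/def2-SVP raises the barrier, counted from the separated molecules, by 5.9 kcal/mol. For the one after it, in electronic energy in the gas phase, the change from B3LYP-D3(BJ)/def2-SVP to ωB97X-D/6-311+G(d,p)//B3LYP-D3(BJ)/def2-SVP raises the barrier, counted from the separated molecules, by 7.5 kcal/mol.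

Last comes the medium, with the level held at that of the geometries. Going from the gas phase to a conductor-like polarizable continuum model of acetonitrile at B3LYP-D3(BJ)/def2-SVP, in electronic energy, lowers the barrier, counted from the separated molecules, by 1.3 kcal/mol. Next, going from the gas phase to a conductor-like polarizable continuum model of toluene at B3LYP-D3(BJ)/def2-SVP, in electronic energy, moves the barrier, counted from the separated molecules, by 0.6 kcal/mol, which counts as about the same. And going from the gas phase to the SMD (solvation model based on density) continuum model of toluene at B3LYP-D3(BJ)/def2-SVP, in electronic energy, moves the barrier, counted from the separated molecules, by 0.5 kcal/mol, which counts as about the same.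

It remains to ask where the step leads. The path has a -59.1 kcal/mol reaction energy in electronic energy between the minima at the two ends of the path at ωB97M-V/def2-TZVP//B3LYP-D3(BJ)/def2-SVP in the gas phase. The same path has a -60.4 kcal/mol reaction energy in electronic energy between the minima at the two ends of the path at B3LYP-D3(BJ)/def2-SVP in the gas phase. The step carries a -51.4 kcal/mol reaction energy in electronic energy between the separate, relaxed molecules of the two sides at ωB97M-V/def2-TZVP//B3LYP-D3(BJ)/def2-SVP in the gas phase. The blind forecast of -48.0 kcal/mol for the reaction energy in electronic energy between the separate, relaxed molecules of the two sides at ωB97M-V/def2-TZVP//B3LYP-D3(BJ)/def2-SVP in the gas phase lies 3.4 kcal/mol over the calculated value.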